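`CCC[S:1][O:7][CH2:8][C:6]#[C:5]c1ccccc1`

We begin at the board with what sits where. S1 carries a propyl group and is bound to O7. O7 is bound to the methylene carbon C8, and C8 is bound to C6. C6 is joined by a triple bond to C5, and C5 carries a phenyl ring. Here is the step as drawn: `CCC[S:1][O:7][CH2:8][C:6]#[C:5]c1ccccc1>>CCC[S@:1](=[O:7])[C:5](c1ccccc1)=[C:6]=[CH2:8]`.

As drawn, from left to right, this step is a [2,3]-sigmatropic rearrangement of a propargylic sulfenate to an allenyl sulfoxide.

Reading the two sides against each other, we see that the new bond C5-S1 forms and that C8-O7 breaks. C6-C8 rises to a double bond, and O7-S1 rises to a double bond. C5-C6 is drawn double on the right, and C5 holds both the phenyl ring and S1 there.

From these structures one would expect a single cyclic shift through S1, O7, C8, C6 and C5. The forecaster reasoned that a weak sulfur-oxygen single bond and a carbon-oxygen bond would give way to a strong sulfur-oxygen double bond and a carbon-sulfur bond. It concluded that the step should be clearly downhill. The forecaster judged that such a step should have an early transition state. The forecaster argued that a cyclic shift should keep bond making and bond breaking synchronized, so neither change would precede the other. It concluded that the path should run as a single stage with no hidden intermediate. The forecaster reasoned that the phenyl group and the favourable propargylic geometry should make the step facile.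

Now we follow the path from the reactant end, and two conventions go on the board. Barriers are counted from the minimum at the reactant end of the path; unless something else is named they are given in electronic energy, in the gas phase, at B3LYP-D3(BJ)/def2-SVP. Bond orders are Wiberg bond orders in the IAO basis.

Where does the transition state lie? The transition state lies at 48% of the stretch of the path in which the bonds change. The blind forecast that the transition state would be early does not hold: judged by how far the bond changes have come at the transition state, 51% on average (under 40% early, over 60% late), the transition state is central; the per cent of the stretch says where it lies on the way, which is another measure.

We look there at the two bonds on our list, the one between C5 and S1 and the one between C8 and O7: 48% into the stretch of the path in which the bonds change, the electronic energy at B3LYP-D3(BJ)/def2-SVP in the gas phase stands at 22.2 kcal/mol above the minimum at the reactant end of the path; C5-S1 is 2.30 Å long (bond order 0.40), C8-O7 is 1.90 Å long (0.47).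

How do these two bonds stand against each other at the saddle point? At the transition state, C8-O7 and C5-S1 are about equally far along. Along the stretch, C5-S1 reaches half of its change at 48% of the stretch of the path in which the bonds change, and C8-O7 reaches half of its change at 48% of that stretch.

Do the two bonds change together or one after the other? The blind forecast that the two bonds would change together along the path is left without a verdict here.

How high is the climb to this saddle point? The calculation gives a barrier in electronic energy above the minimum at the reactant end of the path at ωB97M-V/def2-TZVP//B3LYP-D3(BJ)/def2-SVP in the gas phase that comes to 23.0 kcal/mol. Beside it stands a barrier in electronic energy above the minimum at the reactant end of the path at B3LYP-D3(BJ)/def2-SVP in the gas phase that comes to 22.2 kcal/mol. The blind forecast of 17.0 kcal/mol for the barrier in electronic energy above the minimum at the reactant end of the path at B3LYP-D3(BJ)/def2-SVP in the gas phase lies 5.2 kcal/mol under the calculated value.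

On the shape of the path, the blind forecast that the path would run in one stage holds: along the path the bonds change in one stage.

We turn again to C5-S1 and C8-O7: 98% into the stretch of the path in which the bonds change, the electronic energy at B3LYP-D3(BJ)/def2-SVP in the gas phase stands at 11.6 kcal/mol above the minimum at the reactant end of the path; C5-S1 is 1.92 Å long (bond order 0.73), C8-O7 is 2.82 Å long (0.04).

The point at 98% of that stretch is not the path's end: its energy stands 3.7 kcal/mol above the minimum at the product end of the path. Here we have a reaction energy in electronic energy between the minima at the two ends of the path at B3LYP-D3(BJ)/def2-SVP in the gas phase that comes to 7.9 kcal/mol. The def2-SVP basis is too small for the bonds of oxidised sulfur. This step's reaction energy is better taken from ωB97M-V/def2-TZVP, which on the same geometries gives -1.3 kcal/mol. By experiment this kind of rearrangement runs downhill, even where a calculation makes it uphill: in solution, propargylic sulfenates as a rule turn wholly into the allenyl sulfoxides.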